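`CCC(=O)[C@:6]1(C)[CH:1]=[CH:2][CH2:3][S:9]1(=O)=O`

Study notes on a sulfone ring with a ketone on it. Start with who sits where. C6 is a quaternary ring carbon: it carries a methyl group and a ketone group, with the carbonyl carbon joined straight to C6 and an ethyl group on the far side of the carbonyl. C6 is also bonded to C1 and S9. C3 is a ring methylene with two hydrogens, bonded to C2 and S9. C1 and C2 carry one hydrogen each and share the ring double bond, with C1 next to C6 and C2 next to C3. S9 sits between C6 and C3 and carries two doubly bonded oxygens. The ring as drawn has five atoms.

The step as drawn: `CCC(=O)[C@:6]1(C)[CH:1]=[CH:2][CH2:3][S:9]1(=O)=O>>CCC(=O)/[C:6](C)=[CH:1]/[CH:2]=[CH2:3].O=[S:9]=O`.

The step drawn here, read from left to right, is a cheletropic loss of sulfur dioxide from a 3-sulfolene to a diene.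

Reading the two sides, C6-S9 breaks and C3-S9 breaks, so S9 leaves with both its oxygens. C6-C1 rises to a double bond, C2-C3 rises to a double bond, and C1-C2 drops to a single bond. The methyl group and the ketone group stay on C6. The transition state of this path has the ketone's carbonyl group turned s-trans to the forming C6-C1 double bond.

From the structures alone, the two breaking bonds should behave differently. The forecaster reasoned that the ketone group could delocalize developing radical or anionic character at C6. C3 would have only allylic stabilization to call on, so C6-S9 should stretch ahead of C3-S9. The forecaster mistakenly argued that an s-trans geometry would break the cyclic orbital overlap, though s-trans here describes only the turn of the ketone group, not the forming diene. It pictured a diradical-like arrangement in which C6-S9 would be essentially gone before C3-S9 followed. The forecaster expected a single transition state with one bond nearly broken and the other still intact. That should make a path of two recognizable stages. The transition state should come around the middle of the coordinate, with the diene conjugation largely built by then. The forecaster guessed a figure for the barrier on the strength of that supposedly broken overlap.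

Now to the calculation. Energies are given in electronic energy at B3LYP-D3(BJ)/def2-SVP in the gas phase, unless something else is named, and a barrier is counted from the minimum at the reactant end of the path. By bond order is meant the Wiberg bond order in the IAO basis. I'll walk the path starting from the reactant end, with the percentages counting through the stretch in which the bonds change.

Where on that stretch is the saddle point? The transition state comes at 52% of the stretch of the path in which the bonds change. The blind forecast that the transition state would be central holds: judged by how far the bond changes have come, the transition state is central. What to look at there is sulfur and its two carbons: at 52% of the stretch of the path in which the bonds change the electronic energy at B3LYP-D3(BJ)/def2-SVP in the gas phase is 19.2 kcal/mol above the minimum at the reactant end of the path, with C6-S9 at 2.44 Å (bond order 0.26), C3-S9 at 2.26 Å (0.37).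

The climb to that point comes out as a 19.2 kcal/mol barrier in electronic energy above the minimum at the reactant end of the path at B3LYP-D3(BJ)/def2-SVP in the gas phase. Beside it stands a 33.4 kcal/mol barrier in electronic energy above the minimum at the reactant end of the path at ωB97M-V/def2-TZVP//B3LYP-D3(BJ)/def2-SVP in the gas phase. On the height of the climb, the blind forecast of 42.0 kcal/mol for the barrier in electronic energy above the minimum at the reactant end of the path at B3LYP-D3(BJ)/def2-SVP in the gas phase lies 22.8 kcal/mol over the calculated value.

Next question for these notes: do the two bonds to sulfur go one after the other? C6-S9 is half changed at 42% of the stretch of the path in which the bonds change. C3-S9 is half changed at 51% of that stretch. For the sequence, the blind forecast that C6-S9 would change before C3-S9 along the path has the numbers leaning for it: they put C6-S9 ahead, though not by enough on every measure for a firm call. The forecast that the path would run in two stages does not hold: along the path the bonds change in one stage.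

Past the saddle point, sulfur and its two carbons are worth a second look, at the close of the stretch: at 97% of the stretch of the path in which the bonds change the electronic energy at B3LYP-D3(BJ)/def2-SVP in the gas phase is 9.0 kcal/mol above the minimum at the reactant end of the path, with C6-S9 at 2.79 Å (bond order 0.05), C3-S9 at 2.82 Å (0.06).

At 97% of that stretch the path is not yet at its end: the energy there lies 11.1 kcal/mol above the minimum at the product end of the path. The step has a -2.1 kcal/mol reaction energy in electronic energy between the minima at the two ends of the path at B3LYP-D3(BJ)/def2-SVP in the gas phase. B3LYP-D3(BJ)/def2-SVP puts this step's reaction energy too low: on the same geometries ωB97M-V/def2-TZVP gives +9.8 kcal/mol. In electronic energy the step is therefore uphill, not downhill.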